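Which bonds have to be made and broken between the labelled atoms of the step `C[C:5](C)=[S+:8][O-:9].CC(=O)O[C:3]1=[CH:4]CCC1>>CC(=O)O[C@@:3]12CCC[C@@H:4]1[C:5](C)(C)[S:8][O:9]2`?

As drawn, from left to right, this step is a 1,3-dipolar cycloaddition of a sulfine (a thiocarbonyl oxide) to an alkene. The ring that holds the reacting double bond sits under the dipole's middle atom, and the group on that ring's reacting carbon points away from that atom.

C5-C4 and O9-C3 are the two bonds that have to be made, and both are new on the product side. C5-S8 drops to a single bond, and C4-C3 drops to a single bond. On the left stands the sulfine: C5 carries two methyl groups and is double-bonded to S8, which has a formal positive charge and is joined to O9, which has a formal negative charge. Its partner is a cyclopentene with the double bond between C3 and C4; C3 carries the acetoxy group through that group's oxygen, and C4 carries one hydrogen. On the right stands one neutral bicyclic molecule: the carbon ring of five atoms shares the C4-C3 bond with a second ring of five atoms, made up of C3, C4, C5, S8 and O9. C3 now bears two oxygens, that of the acetoxy group and O9. S8 has single bonds to C5 and O9, and C3 and C4 are drawn as stereocentres.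

Both levels are run on one set of geometries, from B3LYP-D3(BJ)/def2-SVP; by reaction energy is meant the difference between the separate, relaxed molecules of the two sides; the energies are electronic, in the gas phase. This step's reaction energy is -32.7 kcal/mol at B3LYP/def2-SVP and -44.6 kcal/mol at B3LYP-D3(BJ)/def2-SVP: the reaction energy shifts by -11.9 kcal/mol. For this class (512 counted steps), the same change of level shifts the reaction energy by -9.6 kcal/mol in the median, by -11.6 kcal/mol to -7.4 kcal/mol in eight of ten; this step is not among those counted; it lies under that span. As to a further step of the class, take 9.6 kcal/mol off the value at B3LYP/def2-SVP, and the result estimates its reaction energy at B3LYP-D3(BJ)/def2-SVP, give or take 2.2 kcal/mol (how far the span above reaches from its median); the margin tells how well the one level can stand in for the other in this class, not how accurate either is. On this step: -32.7 kcal/mol less 9.6 kcal/mol gives -42.3 kcal/mol; at B3LYP-D3(BJ)/def2-SVP the calculation gives -44.6 kcal/mol; 2.3 kcal/mol apart, outside the margin. A basis as small as def2-SVP describes oxidised sulfur poorly. For steps of this kind the more reliable ωB97M-V/def2-TZVP puts the reaction energy about 8 kcal/mol higher than B3LYP-D3(BJ)/def2-SVP does, which would make it about -37 kcal/mol for this step.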